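`[CH:8]#[N+:6][O-:5].COC[CH:2]=[CH2:9]`

Reading the drawn pair: the alkene partner, `[CH2:9]=[CH:2]COC`, is the same in both members. Its C2 carries the methoxymethyl group, and its other alkene carbon, C9, is a methylene end. The other partner is a nitrile oxide, with the chain C8, N6, O5. In the hydrogen member, `[CH:8]#[N+:6][O-:5]`, C8 carries a hydrogen. In the 4-fluorophenyl member, `[O-:5][N+:6]#[C:8]c1ccc(F)cc1`, C8 carries the ring, with the fluorine at the para position. Two bonds form, C8-C9 and O5-C2. Both products are five-membered rings with an oxygen next to a nitrogen, `COC[C@@H]1CC=NO1` and `COC[C@H]1CC(c2ccc(F)cc2)=NO1`. The one change therefore sits directly on an atom that gains a bond.

The forecaster reasoned that an aryl group on C8 would conjugate with the dipole and stabilise its linear form. Bending the dipole would give up part of that conjugation, and the forecaster expected the reactant to be lowered more than the transition state. It also expected the ring on C8 to get in the way of the new bond to C9. The forecaster judged the para fluorine too remote to count. The forecaster concluded that the hydrogen member would have the lower barrier, with a definite gap to the other member.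

Energies are given in electronic energy at ωB97M-V/def2-TZVP//B3LYP-D3(BJ)/def2-SVP in the gas phase, unless something else is named, and a barrier is counted from the separated molecules. On the ordering of the two: the blind forecast that the hydrogen member would have the lower barrier does not hold: the barrier in electronic energy above the separated molecules at ωB97M-V/def2-TZVP//B3LYP-D3(BJ)/def2-SVP in the gas phase for the hydrogen member, 14.0 kcal/mol, is higher than that for the 4-fluorophenyl member, 12.9 kcal/mol. The blind forecast of 3.0 kcal/mol for the gap by which the hydrogen member would lie below the other, both barriers taken in electronic energy above the separated molecules at ωB97M-V/def2-TZVP//B3LYP-D3(BJ)/def2-SVP in the gas phase, came out 4.1 kcal/mol too large. Going from hydrogen to the ring on C8, the barrier in electronic energy above the separated molecules at ωB97M-V/def2-TZVP//B3LYP-D3(BJ)/def2-SVP in the gas phase of the 4-fluorophenyl member lies 1.1 kcal/mol below that of the hydrogen member.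

Now the transition states. The changed group stands on C8. The bond to ask about next is C8-C9, the new carbon-carbon bond. The hydrogen member shows lengths of 2.20 Å for C8-C9 and 2.39 Å for O5-C2 at the transition state of the hydrogen member, and the 4-fluorophenyl member shows lengths of 2.23 Å for C8-C9 and 2.35 Å for O5-C2 at the transition state of the 4-fluorophenyl member. By bond order is meant the Wiberg bond order in the IAO basis, at B3LYP-D3(BJ)/def2-SVP. Setting the two side by side, the two members are about the same in the C8-C9 distance, the mean share of their change in bond order that the two forming bonds have made and the synchronicity, all at the transition state.

The other new bond, O5-C2, joins the oxygen to the carbon that bears the methoxymethyl group. O5-C2 at the transition state of the hydrogen member, 2.39 Å, is longer than that bond at the transition state of the 4-fluorophenyl member, 2.35 Å. On position along the path, the transition state is early in both members.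

For where the step ends, the reaction energy in electronic energy between the separate, relaxed molecules of the two sides at ωB97M-V/def2-TZVP//B3LYP-D3(BJ)/def2-SVP in the gas phase for the hydrogen member, -51.3 kcal/mol, and that for the 4-fluorophenyl member, -51.6 kcal/mol, are about the same. One more pair of barriers for these notes, from the method used for the geometries: the barrier in electronic energy above the separated molecules at B3LYP-D3(BJ)/def2-SVP in the gas phase for the hydrogen member, 9.6 kcal/mol, is higher than that for the 4-fluorophenyl member, 8.3 kcal/mol.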